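`C[CH:3]=[C:1]=O.O=[C:6]=[CH:8]Br`

Which bonds have to be made and broken between C3, C1, C6 and C8 in `C[CH:3]=[C:1]=O.O=[C:6]=[CH:8]Br>>C[C@@H:3]1[C:1](=O)[C@@H:8](Br)[C:6]1=O`? As drawn, from left to right, this step is a [2+2] cycloaddition of two ketenes to a cyclobutane-1,3-dione.

What are the two molecules? One ketene, `C[CH:3]=[C:1]=O`, carries a methyl group and a hydrogen on C3. C3 is doubly bonded to C1, and C1 is doubly bonded to oxygen and bears no further group. The other ketene, `O=[C:6]=[CH:8]Br`, carries a bromine and a hydrogen on C8. C8 is doubly bonded to C6, and C6 is doubly bonded to oxygen and likewise bears no further group.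

Which bonds form? Two bonds form. C3-C6 joins the methyl-bearing carbon of one ketene to the carbonyl carbon of its partner. C1-C8 joins the carbonyl carbon of the methyl ketene to the bromine-bearing carbon of the bromo ketene. Each new bond thus links the central carbon of one molecule to the end carbon of the other.

What has to give way? No atom leaves either molecule, and no connection between two atoms is lost outright. C3-C1 drops to a single bond, and C8-C6 drops to a single bond.

What is new in the product? The product, `C[C@@H:3]1[C:1](=O)[C@@H:8](Br)[C:6]1=O`, holds a ring of four carbon atoms, in which the carbonyl carbons C1 and C6 alternate with C3 and C8. C3 now bears its methyl group and hydrogen between two carbonyl carbons, and C8 bears its bromine and hydrogen in the same way. The drawn product marks a configuration at C3 and at C8.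

Barriers from the separated molecules, in electronic energy, in the gas phase, on geometries optimised at B3LYP-D3(BJ)/def2-SVP. Between M06-2X/def2-TZVP and ωB97M-V/def2-TZVP this step's barrier moves by -0.5 kcal/mol: from 13.1 kcal/mol to 12.6 kcal/mol. Of its class 99 steps are computed alike: for them that move has a median of -0.4 kcal/mol, and eight of ten lie between -1.3 kcal/mol and +0.2 kcal/mol: this step lies inside that span. A small median move, -0.4 kcal/mol: on a next step of this class computed alike allow for 0.9 kcal/mol around the barrier at M06-2X/def2-TZVP with the median added: so near the sum came to the barrier at ωB97M-V/def2-TZVP in eight of ten or more of these steps. Tried on this step: 12.7 kcal/mol expected, 12.6 kcal/mol found at ωB97M-V/def2-TZVP: off by 0.1 kcal/mol, inside the allowance.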